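How high is the barrier of this step, and how far does that number differ from one level of theory to another?

As drawn, the step is `COC(=O)[C:4]#[N+:9][N-:8]C.c1ccc([C:6]#[CH:7])nc1>>COC(=O)[c:4]1[n:9][n:8](C)[c:6](-c2ccccn2)[cH:7]1`. In the ester-bearing molecule, C4 carries the methyl ester group, N9 stands between C4 and N8 with a formal plus charge, and N8 carries a methyl group and a formal minus charge. In the alkyne, C6 carries a pyridine ring, joined at the ring carbon next to the ring nitrogen, and C7 is the terminal carbon with its hydrogen. Reading across the arrow, C4 ends up bonded to C7 and N8 to C6, so two bonds form, C4-C7 and N8-C6, and a five-membered ring closes. In the product the ester group stays on C4, the methyl group on N8 and the pyridine ring on C6, and C7 keeps its hydrogen.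

As drawn, from left to right, this step is a 1,3-dipolar cycloaddition of a nitrile imine to an alkyne.

The saddle point, where the reacting atoms form a ring of five atoms, and the minima on both sides were optimised at B3LYP-D3(BJ)/def2-SVP, and every other level here is a single point on those geometries. Three things are open. How high is the saddle point at the level of its own optimisation? What do the other levels give for it? How large is each shift against that first barrier?

What follows is electronic energy at B3LYP-D3(BJ)/def2-SVP in the gas phase, with each barrier counted from the separated molecules, wherever nothing else is named. The calculation gives a 0.7 kcal/mol barrier above the separated molecules, in electronic energy at B3LYP-D3(BJ)/def2-SVP in the gas phase. The second starting point brings a 7.5 kcal/mol barrier above the complex of the two partners, in electronic energy at B3LYP-D3(BJ)/def2-SVP in the gas phase. Counted from the complex of the two partners the barrier in electronic energy at B3LYP-D3(BJ)/def2-SVP in the gas phase is 6.8 kcal/mol higher than counted from the separated molecules. The depth of the complex is no sharp number here: in a double-zeta basis close partners borrow each other's basis functions, and that lowers both the complex and the transition state by a few kcal/mol against the separated molecules.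

Now the other levels, on the same saddle point. The first single point yields a 4.2 kcal/mol barrier above the separated molecules, in electronic energy at ωB97X-D/def2-SVP//B3LYP-D3(BJ)/def2-SVP in the gas phase. The second single point yields a 7.8 kcal/mol barrier above the separated molecules, in electronic energy at ωB97X-D/def2-TZVP//B3LYP-D3(BJ)/def2-SVP in the gas phase.

What about the two ends of the step, the reactants and the product? The optimised minima give a -118.2 kcal/mol reaction energy between the separate, relaxed molecules of the two sides, in electronic energy at B3LYP-D3(BJ)/def2-SVP in the gas phase. The first single point on those minima brings a -127.0 kcal/mol reaction energy between the separate, relaxed molecules of the two sides, in electronic energy at ωB97X-D/def2-SVP//B3LYP-D3(BJ)/def2-SVP in the gas phase. The second brings a -117.2 kcal/mol reaction energy between the separate, relaxed molecules of the two sides, in electronic energy at ωB97X-D/def2-TZVP//B3LYP-D3(BJ)/def2-SVP in the gas phase.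

That leaves the size of the shifts in the barrier, taken in the same order. With B3LYP-D3(BJ)/def2-SVP as the reference, ωB97X-D/def2-SVP//B3LYP-D3(BJ)/def2-SVP gives a barrier, counted from the separated molecules, that is 3.5 kcal/mol higher, in electronic energy in the gas phase. With B3LYP-D3(BJ)/def2-SVP as the reference, ωB97X-D/def2-TZVP//B3LYP-D3(BJ)/def2-SVP gives a barrier, counted from the separated molecules, that is 7.1 kcal/mol higher, in electronic energy in the gas phase.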